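Start with what you can read off the drawing, `C/[N:4]=[CH:3]/[CH:7]=[C:5](/c1cccc(C#N)c1)[CH3:6]>>C[NH:4]/[CH:3]=[CH:7]\[C:5](c1cccc(C#N)c1)=[CH2:6]`. On the left, C6 is a methyl carbon that carries H6 and sits on C5. C5 also bears the aryl ring with its cyano group, and C7 links it to C3. N4, at the other end of the chain, carries a methyl group of its own and is doubly bonded to C3. On the right, the former H6 sits on N4 and C6 is a methylene end on C5. Which bonds must change? H6-C6 breaks and H6-N4 forms, C6-C5 and C7-C3 rise to double bonds, and C5-C7 and C3-N4 drop to single bonds.

As drawn, from left to right, this step is a [1,5] sigmatropic shift of hydrogen from a methyl group, cis to the imine carbon and facing the lone pair of nitrogen, to the nitrogen of a 1-azadiene, giving a dienamine.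

What might you guess from that alone? The forecaster reasoned that the barrier would come from a strong carbon-hydrogen bond that had to break. It thought that nitrogen at the receiving end would lower that barrier a little, and it expected the aryl group with its cyano group to do the same. The forecaster pictured the hydrogen passing through a single transition state with no intermediate, in one smooth stage. It expected H6-C6 to change before H6-N4 because that bond would have to stretch before the hydrogen reached the nitrogen lone pair. The forecaster judged the shift from imine to enamine to be close to thermoneutral, and it concluded that the transition state should be central.

Now walk along the path. Here the level is B3LYP-D3(BJ)/def2-SVP in the gas phase, energies are told in electronic energy and a barrier is measured from the minimum at the reactant end of the path, save where something else is named. By bond order is meant the Wiberg bond order in the IAO basis, by charge the IAO charge.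

Keep your eye on H6-N4 and H6-C6: 24% of the way along the stretch of the path in which the bonds change, the electronic energy at B3LYP-D3(BJ)/def2-SVP in the gas phase lies 15.7 kcal/mol above the minimum at the reactant end of the path; H6-N4 measures 1.62 Å (bond order 0.15), H6-C6 measures 1.14 Å (0.76).

Where does the transition state lie? The transition state is reached at 44% of the stretch of the path in which the bonds change. The blind forecast that the transition state would be central holds: early or late is judged here by the bond orders: on average the two forming and breaking bonds have come 51% of their way at the transition state (early under 40%, late over 60%), which makes it central; the place on the way, in per cent of the stretch, is a second measure.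

Do H6-C6 and H6-N4 change together or one after the other? At the transition state, H6-C6 and H6-N4 are about equally far along. On their sequence along the path, the blind forecast that H6-C6 would change before H6-N4 along the path stays open: the calculation does not settle it.

How high is the pass? The calculation finds a barrier that comes to 27.5 kcal/mol in electronic energy above the minimum at the reactant end of the path at ωB97M-V/def2-TZVP//B3LYP-D3(BJ)/def2-SVP in the gas phase. Beside it stands a barrier that comes to 24.2 kcal/mol in electronic energy above the minimum at the reactant end of the path at B3LYP-D3(BJ)/def2-SVP in the gas phase. The blind forecast of 32.0 kcal/mol for the barrier in electronic energy above the minimum at the reactant end of the path at B3LYP-D3(BJ)/def2-SVP in the gas phase proved 7.8 kcal/mol too high.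

Turning to the shape of the whole path, the blind forecast that the path would run in one stage holds: the path has a single stage.

Look once more at H6-N4 and H6-C6: 100% of the way along the stretch of the path in which the bonds change, the electronic energy at B3LYP-D3(BJ)/def2-SVP in the gas phase lies 8.4 kcal/mol above the minimum at the reactant end of the path; H6-N4 measures 1.02 Å (bond order 0.83), H6-C6 measures 1.94 Å (0.05).

At 100% of that stretch the path is not yet at its end: the energy there lies 6.4 kcal/mol above the minimum at the product end of the path. The step carries a reaction energy that comes to 2.0 kcal/mol in electronic energy between the minima at the two ends of the path at B3LYP-D3(BJ)/def2-SVP in the gas phase.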